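`C[C:5]([CH3:1])=[CH:3][CH-:8][N+:9]#[C:7]CC#N`

Fix your eye on one carbon, C7, and the group it carries. Seven groups are tried on it: cyanomethyl, cyano, 2-methoxyphenyl, 1,3-dioxolan-2-yl, ethyl, 4-methylphenyl and 4-cyanophenyl. The rest of the molecule stays the same from member to member. Here is the cyanomethyl member, with its reaction as drawn: `C[C:5]([CH3:1])=[CH:3][CH-:8][N+:9]#[C:7]CC#N>>C[C:5](=[CH2:1])/[CH:3]=[CH:8]\[N:9]=[CH:7]\CC#N`.

Read the left side. What do you see? C5 carries two methyl groups, and one of them, labelled C1, holds the hydrogen H1 that you need to follow. C5 is double-bonded to C3, and C3 is joined to C8. C8 carries a formal minus charge, and its neighbour N9 carries a formal plus charge. N9 is triple-bonded to C7, the carbon with the varied group.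

Now read the right side. What has moved? H1 has left C1 and sits on C7: H1-C7 forms and H1-C1 breaks, in the same step. Every member makes this same hydrogen shift. The drawing rearranges around it: C1-C5 rises to a double bond, C3-C8 rises to a double bond, and C5-C3 drops to a single bond. N9 and C7 end up joined by a double bond, and both formal charges are gone. C1 is now a methylene end, and C7 carries the former H1 beside its group.

What differs, then, and where does it sit? The varied group stands directly on C7, the very atom that takes up H1. In all seven members a carbon is attached to C7, and you can sort them by what kind of carbon that is. In three members it is a saturated carbon: the cyanomethyl member, the ethyl member and the 1,3-dioxolan-2-yl member, `C[C:5]([CH3:1])=[CH:3][CH-:8][N+:9]#[C:7]C1OCCO1`, whose attached carbon bears two ring oxygens. In three others it belongs to a benzene ring. These are `COc1ccccc1[C:7]#[N+:9][CH-:8][CH:3]=[C:5](C)[CH3:1]`, with its methoxy group on the neighbouring ring carbon, and `C[C:5]([CH3:1])=[CH:3][CH-:8][N+:9]#[C:7]c1ccc(C)cc1` and `C[C:5]([CH3:1])=[CH:3][CH-:8][N+:9]#[C:7]c1ccc(C#N)cc1`, with a methyl or a cyano group on the ring position opposite the attachment. The cyano member, `C[C:5]([CH3:1])=[CH:3][CH-:8][N+:9]#[C:7]C#N`, stands apart: the carbon on C7 is itself triple-bonded to a nitrogen.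

How high is the climb for each of them? You need the convention here: here the level is ωB97M-V/def2-TZVP//B3LYP-D3(BJ)/def2-SVP in the gas phase, energies are told in electronic energy and a barrier is measured from the reactant at its lowest located minimum, save where something else is named. The lowest barrier in electronic energy above the reactant at its lowest located minimum at ωB97M-V/def2-TZVP//B3LYP-D3(BJ)/def2-SVP in the gas phase in the series is 13.7 kcal/mol, for the 2-methoxyphenyl member. The highest barrier in electronic energy above the reactant at its lowest located minimum at ωB97M-V/def2-TZVP//B3LYP-D3(BJ)/def2-SVP in the gas phase in the series is 18.5 kcal/mol, for the cyanomethyl member. That leaves a range of 4.8 kcal/mol between the lowest and the highest value of the barrier in electronic energy above the reactant at its lowest located minimum at ωB97M-V/def2-TZVP//B3LYP-D3(BJ)/def2-SVP in the gas phase in the series. What of the remaining five? The barrier in electronic energy above the reactant at its lowest located minimum at ωB97M-V/def2-TZVP//B3LYP-D3(BJ)/def2-SVP in the gas phase for the 1,3-dioxolan-2-yl member, 16.6 kcal/mol, and that for the ethyl member, 15.8 kcal/mol, are about the same. Two of the ring members come next: the barrier in electronic energy above the reactant at its lowest located minimum at ωB97M-V/def2-TZVP//B3LYP-D3(BJ)/def2-SVP in the gas phase for the 4-methylphenyl member, 15.3 kcal/mol, and that for the 4-cyanophenyl member, 15.1 kcal/mol, are about the same. With the cyano group on C7, the calculation arrives at a barrier for the cyano member of 16.2 kcal/mol in electronic energy above the reactant at its lowest located minimum at ωB97M-V/def2-TZVP//B3LYP-D3(BJ)/def2-SVP in the gas phase.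

What does the saddle point look like while H1 is in transit? One term needs fixing for that: by bond order is meant the Wiberg bond order in the IAO basis, at B3LYP-D3(BJ)/def2-SVP. The transition state is central in all seven members. How far have the two bonds to H1 come, then? Take the 2-methoxyphenyl member. The two forming and breaking bonds have made 41% of their change in bond order on average at the transition state of the 2-methoxyphenyl member. Its optimised structure has H1-C7 at 1.43 Å and H1-C1 at 1.29 Å, and at the transition state of the 2-methoxyphenyl member, H1-C1 and H1-C7 are about equally far along. How evenly do the two bonds change? For this member you find a synchronicity of 0.99 at the transition state of the 2-methoxyphenyl member.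

Now turn to the 1,3-dioxolan-2-yl member, with its two ring oxygens. The two forming and breaking bonds have made 45% of their change in bond order on average at the transition state of the 1,3-dioxolan-2-yl member. H1-C7 at the transition state of the 1,3-dioxolan-2-yl member, 1.39 Å, is longer than H1-C1, 1.32 Å, and H1-C1 and H1-C7 are about equally far along at the transition state of the 1,3-dioxolan-2-yl member. Then look at one ring member again: the 4-cyanophenyl member shows H1-C7 at 1.44 Å and H1-C1 at 1.29 Å at the transition state of the 4-cyanophenyl member, along with a synchronicity of 0.99 at the transition state of the 4-cyanophenyl member.

Now the reaction energies. In rising order of the reaction energy in electronic energy between the reactant and the product, each at its lowest located minimum at ωB97M-V/def2-TZVP//B3LYP-D3(BJ)/def2-SVP in the gas phase: the 2-methoxyphenyl member, -29.4 kcal/mol; the 4-cyanophenyl member, -28.0 kcal/mol, and the 4-methylphenyl member, -27.6 kcal/mol, and the ethyl member, -27.3 kcal/mol, about the same; the cyano member, -24.8 kcal/mol, and the cyanomethyl member, -24.1 kcal/mol, and the 1,3-dioxolan-2-yl member, -24.0 kcal/mol, about the same. Does the reaction energy go along with the barrier here? Among the seven members, in every pair that differs in both, the lower barrier in electronic energy above the reactant at its lowest located minimum at ωB97M-V/def2-TZVP//B3LYP-D3(BJ)/def2-SVP in the gas phase goes with the lower reaction energy between the reactant and the product, each at its lowest located minimum; in two further pairs the barrier differs though the reaction energy does not.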